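How high is the barrier for this step of a gold cycle? Start with the drawing. `[Au+:1]<-1(<-[C:5](c2cc(c(N)nc2[NH2:2])C(=O)c2ccccc2F)#[C:4]1C)<-[P:3](c1c(cccc1)-c1c(OC)cccc1OC)(C1CCCCC1)C1CCCCC1>>[Au:1](<-[P:3](c1ccccc1-c1c(cccc1OC)OC)(C1CCCCC1)C1CCCCC1)[C:5]1=[C:4](C)[NH2+:2]c2c1cc(C(c1c(F)cccc1)=O)c(N)n2`. The step is the closure of a five-membered ring by a neighbouring heteroatom on a gold-bound alkyne. In the drawing C4-N2 forms, and Au1-C4 breaks. Energies and geometries were obtained with OrbMol v2 (a neural network potential). Arrows in the drawing mark atoms through which ligands lend electrons to the metal, and arrows from neighbouring carbons stand together for one side-on hold. Reading the metal, Au1 holds P3 and the alkyne C4-C5. The ligands of Au1 at the start include a dimethoxybiphenylyl dicyclohexylphosphine. A methyl group sits on C4, and C5 carries a pyridine ring. N2 is the amino nitrogen on the ring carbon next to the one bearing C5, and the same ring holds a second amino group and a fluorobenzoyl group.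

The forecaster had the structures, the type of step, the method and a remark on the start, and no number. The forecaster read the alkyne as held side-on through C4 and C5, with the electron-rich phosphine keeping gold cationic but not extremely electrophilic and its dimethoxyaryl ring shielding the metal without taking part. The forecaster judged N2 a weak nucleophile, an amino group conjugated into a pyridine ring that also carries an electron-withdrawing aroyl group and a second amino donor, and reasoned that it had to pyramidalize and give up that conjugation to attack. The forecaster reasoned that, the closure being endo, N2 had to reach C4 across a tight arc while the alkyne bent strongly and gold slipped toward C5, helped by the methyl group on C4, which stabilizes positive charge there at the cost of slight crowding; together this pointed to a moderate barrier, above that of an ordinary amine. The product gained a carbon-nitrogen sigma bond and a strong gold-vinyl bond, but it kept an acidic ammonium centre on an electron-poor ring with no proton lost, a localized charge poorly supported in the gas phase, and the amine conjugation was gone. With modest ring strain and a fused ring not yet aromatic in the pyrrole sense, the forecaster judged the step near thermoneutral, slightly uphill. The forecaster reasoned that a near-thermoneutral step with a weak nucleophile implied a fairly late saddle point, with the new bond from C4 to N2 well along and Au1-C4 stretched as gold slid onto C5.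

Now the calculation. OrbMol v2 imitates ωB97M-V/def2-TZVPD; a small network taught at this level on similar steps corrected its electronic energies. The whole is a cation with one charge, taken without a counterion. Gas-phase electronic energy is meant, counted from the first minimum. The step climbs to a saddle point 23.2 kcal/mol above the start. The barrier rests on one initial conformer. The guess for the barrier, 20.0 kcal/mol, was 3.2 kcal/mol too low. The electronic energies hold no zero-point energy. The second minimum sits 5.9 kcal/mol above the first. That leaves 17.3 kcal/mol for the reverse step. On end minus start the forecaster gave 4.0 kcal/mol, which is 1.9 kcal/mol too low.

On to the geometry. C4-N2 is 2.19 Å at the top of the barrier and 1.52 Å in the final form. The guess for C4-N2 at the transition state, 1.90 Å, ended up 0.29 Å too short. Au1-C4 runs from 2.27 Å through 2.86 Å at the top of the barrier to 3.12 Å. On Au1-C4 in the transition state the forecaster offered 2.70 Å, which is 0.16 Å too short. Then the slide of gold onto C5. At the top of the barrier Au1-C5 reads 2.09 Å; it is 2.31 Å in the starting form and 2.06 Å in the final form. At the top of the barrier C5-C4 is 1.27 Å; it is 1.23 Å in the starting form and 1.33 Å in the final form. In the starting form the angle Au1-C5-C4 is 73°, at the top of the barrier 114°, in the final form 133°. The angle P3-Au1-C5 is 169° both at the top of the barrier and in the final form. Au1-P3 moves from 2.31 Å through 2.30 Å at the top of the barrier to 2.31 Å. Only this step of the cycle was computed.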